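`Fc1cc(F)cc(-c2c[c:9]([O:11][CH2:2][CH:6]=[CH2:10])[cH:4][cH:7][cH:5]2)c1`

The forecaster thought of an allyl group passing from the ether oxygen O11 to the ring carbon C4.

What do the drawn structures demand? The step takes `[CH2:10]=[CH:6][CH2:2][O:11][c:9]1[cH:4][cH:7][cH:5]c(-c2cc(F)cc(F)c2)c1` to `[CH2:2]=[CH:6][CH2:10][C@@H:4]1[CH:7]=[CH:5]C(c2cc(F)cc(F)c2)=C[C:9]1=[O:11]`. In the reactant O11 joins the ring carbon C9 to C2, and the chain runs on from C2 through C6 to the terminal carbon C10. C4 is a ring neighbour of C9 and stands para to the difluorophenyl group. C4-C10 forms and O11-C2 breaks. C9-O11 rises to a double bond, and so does C2-C6. C6-C10 and C4-C9 each drop to a single bond. Farther round the ring, C4-C7 drops to a single bond and C7-C5 rises to a double bond.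

How high should the barrier be? The forecaster reasoned that the ring would give up its benzene character in this step. It expected no meaningful acceleration from the difluorophenyl group. The forecaster judged the barrier to be that of an unactivated allyl aryl ether.

Where on the path should the saddle point lie? The forecaster reasoned that the product would not lie strongly downhill, so the transition state should be central.

What should the two main bonds measure there? The forecaster expected both lengths to be intermediate between reactant and product. It reasoned that the stretching of O11-C2 would run slightly ahead. The forecaster reasoned that C4 would resist pyramidalization until late, so C4-C10 should still be long.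

Now the energies. The level is ωB97X-D/def2-TZVP//B3LYP-D3(BJ)/def2-SVP in the gas phase and the energies are given in enthalpy, unless something else is named; a barrier is counted from the reactant at its lowest located minimum. The step carries a reaction energy of 8.5 kcal/mol in enthalpy between the separate, relaxed molecules of the two sides at ωB97X-D/def2-TZVP//B3LYP-D3(BJ)/def2-SVP in the gas phase. The calculation gives a barrier of 38.8 kcal/mol in enthalpy above the reactant at its lowest located minimum at ωB97X-D/def2-TZVP//B3LYP-D3(BJ)/def2-SVP in the gas phase. The blind forecast of 34.0 kcal/mol for the barrier in enthalpy above the reactant at its lowest located minimum at ωB97X-D/def2-TZVP//B3LYP-D3(BJ)/def2-SVP in the gas phase was 4.8 kcal/mol too low.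

What shape does the reacting core take? In the calculation the saddle point is a chair, and its ring of six atoms is made of O11, C2, C6, C10, C4 and C9. C4-C7 and C7-C5 lie outside that ring.

How far have the bonds come at the saddle point? The bond orders are of Wiberg's kind, in the IAO basis and the charges are IAO charges, at B3LYP-D3(BJ)/def2-SVP. The bond being made and the bond being broken stand at a bond order of 0.38 for C4-C10 at the transition state and a bond order of 0.29 for O11-C2. C4-C10 has made 40% of its change in bond order, and O11-C2 has made 69% of its change in bond order. The two forming and breaking bonds have made 55% of their change in bond order on average. The blind forecast that the transition state would be central holds: the saddle point is central. At the transition state, C4-C10 is less advanced than O11-C2, and along the path O11-C2 changes before C4-C10. Along the path the bonds change in one stage.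

What of the remaining bonds? Around C9 the structure has a bond order of 1.44 for C9-O11 at the transition state and a bond order of 1.17 for C4-C9. The allyl chain has a bond order of 1.52 for C2-C6 and a bond order of 1.42 for C6-C10. The two ring bonds outside the chair have a bond order of 1.25 for C4-C7 and a bond order of 1.60 for C7-C5.

Where does the charge sit? One pair of values belongs to the oxygen: O11 with a charge of -0.33 e at the reactant end of the path and O11 with a charge of -0.45 e at the transition state. The allyl end that lets go has its own pair, C2 with a charge of -0.04 e at the reactant end of the path and C2 with a charge of -0.15 e at the transition state. The allyl end that attaches shows C10 with a charge of -0.28 e at the reactant end of the path and C10 with a charge of -0.20 e at the transition state. The ring carbon that receives it shows C4 with a charge of -0.17 e at the reactant end of the path and C4 with a charge of -0.15 e at the transition state.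

What motion carries the structure across the saddle point? The structure has a single imaginary frequency of 385i cm-1. Of the stretching of the two forming and breaking bonds in the imaginary mode, C4-C10 makes up 51%.

What remains is the two lengths. The optimised structure has C4-C10 measuring 2.19 Å at the transition state, on the way to C4-C10 measuring 1.57 Å at the product end of the path. The blind forecast of 2.25 Å for C4-C10 at the transition state was 0.06 Å too long, which counts as a hit. The bond that breaks has O11-C2 measuring 1.42 Å at the reactant end of the path, and then O11-C2 measuring 2.12 Å at the transition state. The forecast of 1.95 Å for O11-C2 was 0.17 Å too short.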